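Which bonds change when this chlorine-bearing ring opens, and what does each carbon carry?

Take the drawing as your starting point: `CC(=O)O[C:8]1=[CH:2][C:9](=O)[C@H:6]1Cl>>CC(=O)O/[C:8]([CH:2]=[C:9]=O)=[CH:6]/Cl`. The step drawn here, read from left to right, is an electrocyclic ring opening of a cyclobutenone to a vinylketene.

Let us read the reactant one carbon at a time. It contains a four-membered carbon ring made of C8, C2, C9 and C6. C8 carries an acetoxy group through the group's single-bonded oxygen, and the ring's double bond joins C8 to C2. C2 carries one hydrogen and stands between C8 and C9. C9 is the ring's carbonyl carbon, with a doubly bonded oxygen of its own. C6 carries one hydrogen and the chlorine, and it is the stereocentre of the molecule as drawn. C6 is bonded to both C9 and C8, so the ring closes there. The methyl group and the carbonyl of the acetoxy group are the same on both sides of the arrow.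

Now compare the two sides of the arrow. Four bonds change, all of them within the ring. C9-C6 breaks, and this opens the ring. C9-C2 rises to a double bond. C8-C6 rises to a double bond. C2-C8 drops to a single bond.

The product is an open chain. C9 now bears two double bonds, one to C2 and one to its oxygen, and this is the ketene end of the chain. At the other end, C6 bears its hydrogen and chlorine on a new double bond to C8, and C8 bears the acetoxy group.

Geometries from B3LYP-D3(BJ)/def2-SVP; on them electronic energies in the gas phase, barriers from the reactant at its lowest located minimum. Between B3LYP-D3(BJ)/def2-SVP and B3LYP-D3(BJ)/def2-TZVP this step's barrier moves by -1.3 kcal/mol: from 29.7 kcal/mol to 28.4 kcal/mol. Eight of ten of the 578 steps of its class computed alike show a move between -2.1 kcal/mol and -0.7 kcal/mol, with a median of -1.3 kcal/mol: this step lies inside that span. The barrier at B3LYP-D3(BJ)/def2-SVP with the class's median added came within 0.8 kcal/mol of the barrier at B3LYP-D3(BJ)/def2-TZVP in eight of ten or more of these steps: allow for as much on a next step of the class. Held against this step: the sum, 28.4 kcal/mol, lies 0.0 kcal/mol from the barrier at B3LYP-D3(BJ)/def2-TZVP, 28.4 kcal/mol: inside the allowance.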